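Question: which bonds have to be made and broken in `CC[N-:6]/[N+:9](C)=[N:5]/C.[CH:1]#[CH:8]>>CC[N:6]1[N:9](C)[N:5](C)[CH:1]=[CH:8]1`?

As drawn, from left to right, this step is a 1,3-dipolar cycloaddition of an azimine to an alkyne.

N5-C1 and N6-C8 are the two new bonds on the product side, and as drawn no bond is lost outright. N5-N9 drops to a single bond, and the triple bond C1-C8 becomes a double bond. The left side holds two molecules. One is the azimine `CC[N-:6]/[N+:9](C)=[N:5]/C`, an open chain of three nitrogens, N6, N9 and N5, with a formal negative charge on N6 and a formal positive charge on N9; an ethyl group sits on N6, and N9 and N5 carry one methyl group each. The other is ethyne, `[CH:1]#[CH:8]`, in which C1 and C8 each bear one hydrogen. The right side holds one molecule, `CC[N:6]1[CH:8]=[CH:1][N:5](C)[N:9]1C`, a five-membered ring of N6, N9, N5, C1 and C8 that carries no formal charge.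

Reaction energies are differences between the separate, relaxed molecules of the two sides; only the level of the energy changes: the geometries are those of B3LYP-D3(BJ)/def2-SVP; electronic energies in the gas phase are used throughout. At B3LYP/def2-SVP this step's reaction energy is -49.7 kcal/mol; at B3LYP-D3(BJ)/def2-SVP it is -55.8 kcal/mol: a shift of -6.1 kcal/mol. For this class (413 counted steps), the median shift is -8.1 kcal/mol and eight of ten fall between -9.8 kcal/mol and -6.8 kcal/mol; this step is among those counted and lies over that span. With a further step of this class in hand, the class's rule gives its reaction energy at B3LYP-D3(BJ)/def2-SVP as the one at B3LYP/def2-SVP less 8.1 kcal/mol, give or take 1.7 kcal/mol, that span's farthest reach from its median; the margin is on the shift between the two levels alone, not on how accurate either level is. On this step: -49.7 kcal/mol less 8.1 kcal/mol gives -57.8 kcal/mol, where B3LYP-D3(BJ)/def2-SVP gives -55.8 kcal/mol, a gap of 2.0 kcal/mol, outside the margin.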